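Good morning, everyone; let's put one reaction on the board and read it with care: `c1cncc(/[CH:9]=[CH:8]\[CH2:6][O:3][CH:1]=[CH2:4])c1>>c1cncc([C@@H:9]([CH2:4][CH:1]=[O:3])[CH:8]=[CH2:6])c1`. What sits on the reacting atoms? Start at O3, the ether oxygen, and you will see that it carries two different carbon groups. On one side stands a vinyl group, with C1 bonded directly to O3 and C4 as its methylene end. On the other side stands the methylene carbon C6, bonded to C8 of the C8-C9 double bond. C9 carries a six-membered ring of five carbons and one nitrogen, with one ring carbon between the ring nitrogen and the point of attachment. So what you have is an allyl vinyl ether with that nitrogen ring at the allyl end, and none of the bonds of that ring changes here.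

Now walk along the chain: C4, C1, O3, C6, C8, C9. That makes six atoms, with a double bond at each end of the chain and the single bond O3-C6 in the middle. What do the two ends do? C4 and C9 meet: C4-C9 forms, and O3-C6 breaks in the same step.

What do you get on the right? O3 stands double-bonded to C1, so the product is an aldehyde, with C4 as the methylene between C1 and C9. C6 has parted from oxygen and is the methylene end of a new vinyl group, made up of C8 and C6, on C9. C9 holds four different groups: a hydrogen, the nitrogen ring, that vinyl group and C4. It is a stereocentre, drawn as one configuration. The optimised saddle point has the reacting atoms in a ring of six atoms, in the shape of a boat. How high is the barrier to this step?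

No structure was relaxed in a solvent: each number there rests on single points at the gas-phase geometries and is set against the gas phase; energies are electronic, at B3LYP-D3(BJ)/def2-SVP, the barrier counted from the minimum at the reactant end of the path; 0.5 kcal/mol or less counts as about the same. The calculation gives this step a barrier of 33.3 kcal/mol in the gas phase. The conductor-like model lowers the barrier by 1.2 kcal/mol in acetonitrile and lowers it by 0.6 kcal/mol in toluene. SMD lowers the barrier by 0.6 kcal/mol in acetonitrile and lowers it by 0.3 kcal/mol in toluene: the second counts as about the same as in the gas phase. Between the conductor-like model and SMD the barrier differs most for acetonitrile: by 0.6 kcal/mol, SMD's being the higher. The charges are IAO charges. The labelled atoms are C1, C4, O3, C6, C8 and C9, the six atoms of the chain as drawn, and at them C4-C9 forms, O3-C6 breaks, C1-O3 rises to a double bond, C6-C8 rises to a double bond, C4-C1 drops to a single bond and C8-C9 drops to a single bond. The labelled atoms bear 0.15 e more charge, whatever its sign, at the transition state than at the reactant end of the path. Of every 100 steps computed alike whose labelled atoms bear over 0.10 e more charge, signs aside, at the transition state, acetonitrile in the conductor-like model lowers the barrier in 64, leaves it about the same in 20 and raises it in 16: this step is one of the 64 with the lower barrier; in SMD acetonitrile lowers this step's barrier.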